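`O=C1CC[N+:8](=[CH2:6])[N-:7]1.C[N:4]=[CH2:2]`

The bonds to be made are C6-N4 and N7-C2, and the step as drawn is `O=C1CC[N+:8](=[CH2:6])[N-:7]1.C[N:4]=[CH2:2]>>C[N:4]1[CH2:6][N:8]2CCC(=O)[N:7]2[CH2:2]1`. Throughout, charges are IAO charges and bond orders are Wiberg bond orders in the IAO basis. No bond is lost outright: C6-N8 drops to a single bond, and N4-C2 drops to a single bond.

The first partner, `[CH2:6]=[N+:8]1CCC(=O)[N-:7]1`, is a five-membered ring with a carbonyl group and two adjacent nitrogens. In the labelled drawing, N8 carries the formal positive charge and a double bond to the methylene carbon C6, while its ring neighbour N7 carries the formal negative charge and is bonded to the carbonyl carbon. The second partner, `C[N:4]=[CH2:2]`, has a double bond between C2 and N4, and a methyl group on N4. N4 has to take C6 and C2 has to take N7, so the chain C6, N8, N7 becomes linked to both N4 and C2. C6 and C2 then each stand between two nitrogens, C6 between N4 and N8, and C2 between N4 and N7. The product, `C[N:4]1[CH2:6][N:8]2CCC(=O)[N:7]2[CH2:2]1`, holds two five-membered rings that share a nitrogen-nitrogen bond. The methyl group stays on N4, and the carbonyl group and the two ring methylene groups stand outside the bonds that change as drawn.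

As drawn, from left to right, this step is a 1,3-dipolar cycloaddition of an azomethine imine to an imine. The transition state on this path has the exo shape. Along the path the bonds change in one stage. As for the energies, what follows is electronic energy at B3LYP-D3(BJ)/def2-SVP in the gas phase wherever nothing else is named, with each barrier counted from the complex of the two partners.

Where, among the changes of these bonds, does the transition state lie? The transition state comes at 52% of the stretch of the path in which the bonds change. How far have the bond changes come there? Judged by how far the bond changes have come at the transition state, 40% on average (under 40% early, over 60% late), the transition state is central; the per cent of the stretch says where it lies on the way, which is another measure.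

The atoms to watch on the way are C6 with N4, and N7 with C2. 51% into the stretch of the path in which the bonds change, the electronic energy at B3LYP-D3(BJ)/def2-SVP in the gas phase stands at 15.6 kcal/mol above the complex of the two partners; C6-N4 is 2.00 Å long (bond order 0.43), N7-C2 is 2.18 Å long (0.33). How high is that transition state? The climb comes out as a barrier in electronic energy above the complex of the two partners at B3LYP-D3(BJ)/def2-SVP in the gas phase that comes to 15.6 kcal/mol. Beside it stands a barrier in electronic energy above the complex of the two partners at ωB97M-V/def2-TZVP//B3LYP-D3(BJ)/def2-SVP in the gas phase that comes to 17.1 kcal/mol.

The same two bonds, C6-N4 and N7-C2, are the ones to read at the next point. 75% into the stretch of the path in which the bonds change, the electronic energy at B3LYP-D3(BJ)/def2-SVP in the gas phase stands at 5.4 kcal/mol above the complex of the two partners; C6-N4 is 1.63 Å long (bond order 0.83), N7-C2 is 1.93 Å long (0.63). At 75% of that stretch the path is not yet at its end: the energy there lies 30.3 kcal/mol above the minimum at the product end of the path. The calculation gives a reaction energy in electronic energy between the minima at the two ends of the path at B3LYP-D3(BJ)/def2-SVP in the gas phase that comes to -24.9 kcal/mol.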